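The two ends of the alkyne carry different groups, as the reaction shows: `[CH:4]#[N+:7][CH2-:3].COc1cccc([C:1]#[C:6]C)c1>>COc1cccc([C:1]2=[C:6](C)[CH2:3][N:7]=[CH:4]2)c1`. The step drawn here, read from left to right, is a 1,3-dipolar cycloaddition of a nitrile ylide to an alkyne. On the alkyne `C[C:6]#[C:1]c1cccc(OC)c1`, C1 bears an aryl group, a phenyl ring with a methoxy group meta to the triple bond, and C6 bears a methyl group. Neither alkyne carbon carries a hydrogen atom. The methoxy group stands on the phenyl ring and is attached to neither alkyne carbon. In the nitrile ylide `[CH:4]#[N+:7][CH2-:3]` the chain of heavy atoms runs C4, N7, C3. C4 is the methine end: it carries one hydrogen atom and is joined to N7 by a triple bond. N7 carries the formal positive charge and has no substituent beyond its two carbon neighbours. C3 is the methylene end: it carries two hydrogen atoms and the formal negative charge, and a single bond joins it to N7. Hydrogen is the sole substituent on either carbon end of the ylide, and the aryl group on C1 and the methyl group on C6 are the sole carbon substituents at the four carbons that take part.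

Two bonds form: C4-C1 joins the methine end to the aryl-bearing carbon, and C3-C6 joins the methylene end to the methyl-bearing carbon. No bond breaks as drawn. C1-C6 is a triple bond in the alkyne and a double bond in the product. The carbon-nitrogen triple bond of the ylide likewise appears as a double bond. N7-C3 is drawn as a single bond on both sides of the reaction. The product `COc1cccc([C:1]2=[C:6](C)[CH2:3][N:7]=[CH:4]2)c1` holds a five-membered ring of four carbon atoms and one nitrogen atom. As drawn, it bears no formal charges. In this ring the aryl group stays on C1 and the methyl group stays on C6. C3 is a methylene group between C6 and N7, and C4 keeps its one hydrogen atom between C1 and N7. No hydrogen atom changes its position, and the methoxy-bearing phenyl ring is unchanged as drawn.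

A bond's progress is the share made of its change in Wiberg bond order from end to end of the path; the energies, electronic, in the gas phase, at B3LYP-D3(BJ)/def2-SVP, count from the complex of the two partners. This step's barrier is 16.7 kcal/mol and its reaction energy -82.6 kcal/mol. At the saddle point C4-C1 measures 2.49 Å (bond order 0.19) and C3-C6 measures 2.40 Å (bond order 0.23). There the two forming bonds have come 20% of their way on the mean; in its class, 207 steps computed alike, the median is 19% and eight of ten lie between 16% and 20%: this step lies at the upper edge of that span, within a point of its end. These steps split at their median reaction energy, -86.8 kcal/mol: the more downhill half has its saddle points at a median of 18%, the other half at 19%: within a point of each other: in this class the two halves do not part; this step is of the less downhill half. Over 167 classes computed alike the classes' saddle points lie at a median of 26% in the most downhill third of the classes, by their median reaction energies (-107.9 kcal/mol to -35.0 kcal/mol), of 39% in the middle third and of 51% in the third at the uphill end (-7.8 kcal/mol to +38.4 kcal/mol); this step's class, at -86.8 kcal/mol, stands in the first third; for related steps textbooks know this direction, the more downhill the earlier the saddle point, as the Hammond postulate. A next step of this step's class has 3 points to allow for around the class's median: eight of ten or more of its steps keep within that.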